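How close can someone come to the barrier and the transition state of this step by reading the structures alone?

Let us take it slowly, beginning with what the forecaster had in hand. It could see the structures, the bonds that change, the level of theory and the medium. It could see no number of the calculation, neither an energy nor a distance.

Here is the step as drawn: `COC[N:6]=[N+:9]=[N-:8].N#Cc1cccc([C:3]#[CH:2])c1>>COC[n:6]1[n:9][n:8][cH:2][c:3]1-c1cccc(C#N)c1`. The step drawn here, read from left to right, is a 1,3-dipolar cycloaddition of an azide to an alkyne. Partner A is `COC[N:6]=[N+:9]=[N-:8]`, which bears N6, N8 and N9, and partner B is `[CH:2]#[C:3]c1cccc(C#N)c1`, which bears C2 and C3.

Now read the drawing atom by atom. The three nitrogens N6, N9 and N8 form a chain, and N6 carries the methoxymethyl group. In partner B, C3 and C2 are joined by a triple bond. C3 carries the cyanophenyl ring, and C2 carries a hydrogen. Two bonds form, N6-C3 and N8-C2. The product has a five-membered ring of three nitrogens and two carbons. The methoxymethyl group and the cyanophenyl ring end up on neighbouring ring atoms.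

That much anyone can read off the drawing. For a while now, we follow the forecaster.

The forecaster expected no strong electronic bias between the partners. It reasoned that the energy needed to bend the azide chain and kink the triple bond would carry the barrier. Some added cost should come from the two substituents landing on neighbouring ring atoms. The forecaster judged that these costs would give one figure for the barrier above the complex of the two partners.

For the lengths, the forecaster mistook N8 for the more nucleophilic end of the chain, which in an azide is the substituted nitrogen, N6. It guessed that C2 would be the more electrophilic carbon. It expected N8-C2 to be the shorter forming bond at the transition state. It expected N6-C3 to stay longer because that bond would join the two substituted atoms. Since the step should release a great deal of energy, the forecaster expected both forming bonds to stay long. It judged that the transition state would be central.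

Now to the calculation, one item at a time, beginning with the geometry.

The optimised saddle point has an N6-C3 distance of 2.23 Å at the transition state. The forecast of 2.30 Å for N6-C3 is 0.07 Å longer than the calculated value and counts as a hit. Next comes an N8-C2 distance of 2.11 Å, and the forecast of 2.15 Å for N8-C2 is 0.04 Å longer than the calculated value and counts as a hit. Side by side, N8-C2 at the transition state, 2.11 Å, is shorter than N6-C3, 2.23 Å. For scale, the finished ring shows an N6-C3 distance of 1.37 Å at the product end of the path and an N8-C2 distance of 1.36 Å.

How far have the bonds come at that point? A word on the yardstick helps here: the charges are IAO charges and the bond orders are of Wiberg's kind, in the IAO basis, at B3LYP-D3(BJ)/def2-SVP. The two new contacts stand at an N6-C3 bond order of 0.25 at the transition state and an N8-C2 bond order of 0.33. Inside the partners, the same structure has an N9-N8 bond order of 2.13 and a C3-C2 bond order of 2.48. N6-C3 has covered 20% of the way to its product bond order, and N8-C2 has covered 25% of the way to its product bond order. On average the two forming bonds stand at 23% of their change in bond order, and the calculation adds a synchronicity of 0.91 at the transition state. The blind forecast that the transition state would be central does not hold: the transition state is early. Along the path the bonds change in one stage.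

Energy comes next, and one convention goes with it: unless something else is named, barriers are counted from the complex of the two partners and given in electronic energy, in the gas phase, at ωB97M-V/def2-TZVP//B3LYP-D3(BJ)/def2-SVP. Over the whole step, the calculation has a -66.3 kcal/mol reaction energy at ωB97M-V/def2-TZVP//B3LYP-D3(BJ)/def2-SVP in the gas phase, in electronic energy, between the minima at the two ends of the path.

What does it cost to reach the saddle point? Both partners have to deform, and the electronic distortion energy of partner B at B3LYP-D3(BJ)/def2-SVP in the gas phase, 8.5 kcal/mol, is smaller than that of partner A, 19.0 kcal/mol. The 19.0 kcal/mol of electronic energy to distort partner A, the 8.5 kcal/mol of electronic energy to distort partner B and the electronic interaction energy of -15.6 kcal/mol between them add up to the barrier of 11.9 kcal/mol in electronic energy above the separated molecules at B3LYP-D3(BJ)/def2-SVP in the gas phase.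

Counted from the complex of the two partners, the climb comes out as a barrier of 22.6 kcal/mol at ωB97M-V/def2-TZVP//B3LYP-D3(BJ)/def2-SVP in the gas phase, in electronic energy, above the complex of the two partners, and the blind forecast of 26.0 kcal/mol for the barrier in electronic energy above the complex of the two partners at ωB97M-V/def2-TZVP//B3LYP-D3(BJ)/def2-SVP in the gas phase lies 3.4 kcal/mol over the calculated value.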